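`COC(=O)[C@:7]12[C@@H](C)[C@H](C)[C@H:1]([CH:9]=[CH:4]1)[O:3][C:2]2=O`

Take nothing on trust and begin with the drawing. C7 is a quaternary carbon: it carries the methyl ester group and is bonded to the lactone carbonyl carbon C2, to the alkene carbon C4 and to a ring carbon bearing a methyl group. C1 is bonded to the lactone oxygen O3, to the alkene carbon C9 and to a second ring carbon bearing a methyl group. C9 and C4 share the ring double bond. Drawn whole, with labels on the reacting atoms, the step is `COC(=O)[C@:7]12[C@@H](C)[C@H](C)[C@H:1]([CH:9]=[CH:4]1)[O:3][C:2]2=O>>COC(=O)[C:7]1=[CH:4][CH:9]=[CH:1][C@@H](C)[C@@H]1C.O=[C:2]=[O:3]`. As drawn, from left to right, this step is a retro-Diels-Alder loss of carbon dioxide from the bicyclic adduct of a 2-pyrone and an alkene. Two bonds break, C7-C2 and C1-O3. C7-C4 rises to a double bond, C9-C1 rises to a double bond, O3-C2 rises to a double bond, and C4-C9 drops to a single bond.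

What may one fairly expect from these structures alone? The forecaster expected a single transition state and one stage, because the two breaking bonds would sit at the ends of one leaving fragment and both ends would join one new diene. The forecaster judged C1-O3 to be polar and intrinsically weaker, and it reasoned that a carbon-carbon bond would lag a carbon-oxygen bond of this kind. It concluded that C1-O3 should change before C7-C2. The forecaster expected a central transition state, because both bonds would have to stretch before the new conjugation could be established. The forecaster reasoned that the ring would end as a cyclohexadiene and not an arene, and it expected a barrier to match.

Which energies and bond orders count here? Unless something else is named, an energy here is an electronic energy at B3LYP-D3(BJ)/def2-SVP in the gas phase, and a barrier is counted from the minimum at the reactant end of the path; bond orders are Wiberg bond orders in the IAO basis.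

How many stages does the loss of C2 and O3 take? The blind forecast that the path would run in one stage holds: the path has a single stage.

How long are C7-C2 and C1-O3 near the start of the stretch? At 1% of the stretch of the path in which the bonds change the electronic energy at B3LYP-D3(BJ)/def2-SVP in the gas phase is 6.5 kcal/mol above the minimum at the reactant end of the path, with C7-C2 at 1.55 Å (bond order 0.89), C1-O3 at 1.60 Å (0.82).

Where does the transition state lie? The transition state comes at 51% of the stretch of the path in which the bonds change. The blind forecast that the transition state would be central holds: judged by how far the bond changes have come at the transition state, 54% on average (under 40% early, over 60% late), the transition state is central; the per cent of the stretch says where it lies on the way, which is another measure.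

Do C1-O3 and C7-C2 change together or one after the other? The blind forecast that C1-O3 would change before C7-C2 along the path holds: along the path C1-O3 changes before C7-C2. Which of the two has come further at the saddle point? At the transition state, C1-O3 is further along than C7-C2. Where does each bond reach the middle of its change? C1-O3 reaches half of its change at 39% of the stretch of the path in which the bonds change, and C7-C2 reaches half of its change at 57% of that stretch.

How high is that saddle point? The calculation gives a 35.8 kcal/mol barrier in electronic energy above the minimum at the reactant end of the path at ωB97M-V/def2-TZVP//B3LYP-D3(BJ)/def2-SVP in the gas phase. The path's own profile has a 28.9 kcal/mol barrier in electronic energy above the minimum at the reactant end of the path at B3LYP-D3(BJ)/def2-SVP in the gas phase. The blind forecast of 32.0 kcal/mol for the barrier in electronic energy above the minimum at the reactant end of the path at B3LYP-D3(BJ)/def2-SVP in the gas phase came out 3.1 kcal/mol too high.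

Past the saddle point, what remains of C7-C2 and C1-O3? At 76% of the stretch of the path in which the bonds change the electronic energy at B3LYP-D3(BJ)/def2-SVP in the gas phase is 20.1 kcal/mol above the minimum at the reactant end of the path, with C7-C2 at 2.14 Å (bond order 0.21), C1-O3 at 2.31 Å (0.08). At 76% of that stretch the path is not yet at its end: the energy there lies 32.6 kcal/mol above the minimum at the product end of the path. The calculation gives a reaction energy of -12.5 kcal/mol in electronic energy between the minima at the two ends of the path at B3LYP-D3(BJ)/def2-SVP in the gas phase.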